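The question: for the step `COC(=O)C[c:5]1[n:3][n:11][cH:7][n:4][n:2]1.C[CH:9]=[CH2:1]>>COC(=O)C[C@@:5]12[N:3]=[N:11][C@@H:7]([N:4]=[N:2]1)[C@H:9](C)[CH2:1]2`, how high is the barrier, how long are the two forming bonds at the transition state, and where on the path does that transition state lie?

The forecaster could see the structures, the bonds that change, the level and the medium; it could see no number of the calculation. The step drawn here, read from left to right, is a Diels-Alder reaction of an azine with an alkene or allene. Partner A is `COC(=O)C[c:5]1[n:3][n:11][cH:7][n:4][n:2]1`, which bears N2, N3, N4, C5, C7 and N11, and partner B is `[CH2:1]=[CH:9]C`, which bears C1 and C9. The six-membered ring of partner A runs C5, N3, N11, C7, N4, N2, which places C5 and C7 opposite each other. C5 bears the methylene that carries the ester group, and C7 bears a hydrogen. In partner B, C9 bears the methyl group and C1 is the unsubstituted end. Two bonds form, C5-C1 and C7-C9, and the product is bicyclic. C1-C9 drops to a single bond, and N2-N4 and N3-N11 rise to double bonds.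

The forecaster reasoned that the four ring nitrogens would draw density from the ring carbons of partner A. It reasoned that partner B would donate from its occupied pi orbital into the empty orbital of partner A. The forecaster thought that this flow of electrons would ease the electronic part of the barrier. The forecaster argued that the loss of translational and rotational freedom would add an entropic cost. The forecaster inferred its figure for the barrier from these two parts.

For the lengths, the methyl group on C9 should place the larger donor coefficient on C1. The forecaster thought that the methylene with its ester group would make C5 slightly more electrophilic than C7. C5-C1 should therefore be the more advanced bond at the transition state, and C7-C9 should lag behind it. The forecaster expected C5-C1 to be clearly the shorter of the two. The forecaster reasoned that both bonds would still be long and the ring only partly distorted. The forecaster concluded that the transition state would be central.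

Now the calculation. Unless the sentence names something else, read every energy as free energy (low modes after Grimme, 1 atm) at ωB97M-V/def2-TZVP on geometries from B3LYP-D3(BJ)/def2-SVP in the gas phase and every barrier as measured from the complex of the two partners. The step has a barrier that comes to 19.8 kcal/mol above the complex of the two partners, in free energy (low modes after Grimme, 1 atm) at ωB97M-V/def2-TZVP//B3LYP-D3(BJ)/def2-SVP in the gas phase. The blind forecast of 23.0 kcal/mol for the barrier in free energy (low modes after Grimme, 1 atm) above the complex of the two partners at ωB97M-V/def2-TZVP//B3LYP-D3(BJ)/def2-SVP in the gas phase turned out 3.2 kcal/mol too high. The whole step comes with a -17.2 kcal/mol reaction energy between the minima at the two ends of the path, in free energy (low modes after Grimme, 1 atm) at ωB97M-V/def2-TZVP//B3LYP-D3(BJ)/def2-SVP in the gas phase.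

Turning to the geometry, the optimised structure has C5-C1 measuring 2.15 Å at the transition state. The forecast of 2.12 Å for C5-C1 turned out 0.03 Å too short, which counts as a hit. Its partner bond comes to C7-C9 measuring 2.18 Å. The forecast of 2.42 Å for C7-C9 turned out 0.24 Å too long. For comparison, the path closes with C5-C1 measuring 1.56 Å at the product end of the path and C7-C9 measuring 1.56 Å.

By bond order is meant the Wiberg bond order in the IAO basis, by charge the IAO charge, at B3LYP-D3(BJ)/def2-SVP. The bond order of C5-C1 at the transition state, 0.37, and that of C7-C9, 0.34, are about the same. The alkene bond of partner B stands at a C1-C9 bond order of 1.51 at the transition state, and the two nitrogen-nitrogen bonds of the ring stand at an N2-N4 bond order of 1.59 and an N3-N11 bond order of 1.60. Between the two molecules, partner A has taken up 0.16 e of charge at the transition state, and partner B has given up 0.16 e of charge at the transition state. Along the path the bonds change in one stage, and along the path C5-C1 and C7-C9 change together. How far have the forming bonds come? C5-C1 has covered 39% of the way to its product bond order at the transition state, and C7-C9 has covered 36% of the way to its product bond order. The two forming bonds have made 38% of their change in bond order on average. The blind forecast that the transition state would be central does not hold: the transition state is early.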